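How does this sulfine join the alkyne that carries the furan ring, and what happens along the path?

Two bonds have to be made in `CCC/[C:5](C)=[S+:4]/[O-:8].c1coc([C:9]#[CH:6])c1>>CCC[C@@:5]1(C)[S:4][O:8][CH:6]=[C:9]1c1ccco1`: C5-C9 and O8-C6. Nothing has to break outright. C5-S4 drops to a single bond, and C9-C6, a triple bond on the left, is a double bond on the right.

Let us read the two molecules one at a time. In `CCC/[C:5](C)=[S+:4]/[O-:8]`, C5 carries a methyl group and a propyl group and is doubly bonded to S4. S4 bears the formal positive charge and is bonded to O8, which bears the formal negative charge. In `c1coc([C:9]#[CH:6])c1`, C9 carries the furan ring and is triply bonded to C6, the terminal carbon with its hydrogen. C5, S4 and O8 are the three atoms that the sulfine brings into the new ring, and C6 and C9 supply the other two. In `CCC[C@@:5]1(C)[S:4][O:8][CH:6]=[C:9]1c1ccco1` these five atoms form a ring, in the order C5, S4, O8, C6, C9 and back to C5. Both formal charges are gone there. C5 is a ring carbon bearing the methyl and propyl groups, and C9, next to it, carries the furan ring.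

The step drawn here, read from left to right, is a 1,3-dipolar cycloaddition of a sulfine (a thiocarbonyl oxide) to an alkyne.

Two conventions come in here, so that the numbers can be read. Unless something else is named, an energy here is an electronic energy at B3LYP-D3(BJ)/def2-SVP in the gas phase, and a barrier is counted from the complex of the two partners. Bond orders are Wiberg bond orders in the IAO basis.

Now follow the path from the reactant end. The two pairs to watch are C5-C9 and O8-C6: C9 meets C5 at one end of the alkyne, and C6 meets O8 at the other. At 26% of the stretch of the path in which the bonds change the electronic energy at B3LYP-D3(BJ)/def2-SVP in the gas phase is 19.9 kcal/mol above the complex of the two partners, with C5-C9 at 2.52 Å (bond order 0.15), O8-C6 at 2.07 Å (0.26).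

Where does the transition state lie? The transition state lies at 36% of the stretch of the path in which the bonds change, and judged by how far the bond changes have come, the transition state is early.

How high does it stand? The calculation gives a 21.5 kcal/mol barrier in electronic energy above the complex of the two partners at B3LYP-D3(BJ)/def2-SVP in the gas phase. Beside it stands a 29.5 kcal/mol barrier in electronic energy above the complex of the two partners at ωB97M-V/def2-TZVP//B3LYP-D3(BJ)/def2-SVP in the gas phase.

Do C5-C9 and O8-C6 change together or one after the other? O8-C6 reaches half of its change at 45% of the stretch of the path in which the bonds change, and C5-C9 reaches half of its change at 54% of that stretch.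

And how many stages does the path have? The path has a single stage.

Now read C5-C9 and O8-C6 again. At 98% of the stretch of the path in which the bonds change the electronic energy at B3LYP-D3(BJ)/def2-SVP in the gas phase is 35.4 kcal/mol below the complex of the two partners, with C5-C9 at 1.65 Å (bond order 0.91), O8-C6 at 1.38 Å (1.07). The point at 98% of that stretch is not the path's end: its energy stands 16.6 kcal/mol above the minimum at the product end of the path. The step as a whole comes to a reaction energy of -52.0 kcal/mol in electronic energy between the minima at the two ends of the path at B3LYP-D3(BJ)/def2-SVP in the gas phase. A basis as small as def2-SVP describes oxidised sulfur poorly. On the same geometries the more reliable ωB97M-V/def2-TZVP gives this step a reaction energy of -43.1 kcal/mol.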